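When a three-atom chain closes onto a carbon-nitrogen double bond, do the two new bonds arrive in step? The step in question is `[CH:9]#[N+:7][NH-:6].N#CC/[N:3]=[CH:5]/c1ccccc1>>N#CC[N:3]1[CH:9]=[N:7][NH:6][C@H:5]1c1ccccc1`. The step drawn here, read from left to right, is a 1,3-dipolar cycloaddition of a nitrile imine to an imine. Partner A is `[CH:9]#[N+:7][NH-:6]`, which bears N6, N7 and C9, and partner B is `N#CC/[N:3]=[CH:5]/c1ccccc1`, which bears N3 and C5.

C9-N3 and N6-C5 are the two bonds that form, so a five-membered ring closes through N3, C9, N7, N6 and C5. N3-C5 drops to a single bond, and the triple bond C9-N7 ends as a double bond. A methylene bearing the cyano group sits on N3, C5 carries the phenyl ring and one hydrogen, and C9 and N6 each carry one hydrogen.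

The drawing leaves open which partner gives electrons to the other. Which pairing of frontier orbitals has the narrower gap? In the calculation, the gap from the HOMO of partner B to the LUMO of partner A at B3LYP-D3(BJ)/def2-SVP, 6.3 eV, is larger than the gap from the HOMO of partner A to the LUMO of partner B at B3LYP-D3(BJ)/def2-SVP, 4.8 eV.

How close have the reacting ends come at the saddle point? The optimised structure has lengths of 2.04 Å for C9-N3 and 2.49 Å for N6-C5 at the transition state. Charges are IAO charges and bond orders are Wiberg bond orders in the IAO basis, at B3LYP-D3(BJ)/def2-SVP. How far, then, has each new bond come? Here C9-N3 has made 31% of its change in bond order at the transition state, and N6-C5 has made 17% of its change in bond order. As for the sequence, along the path N6-C5 lags behind C9-N3. The multiple bonds of the two partners stand at a bond order of 2.02 for C9-N7 at the transition state and a bond order of 1.62 for N3-C5. On average the two forming bonds stand at 24% of their change in bond order, and the transition state is early. Is there an intermediate on the way to the ring? The path runs in one stage.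

How high is the climb to this point, and where does the step end? Barriers are counted from the complex of the two partners; unless something else is named they are given in electronic energy, in the gas phase, at ωB97X-D/def2-TZVP//B3LYP-D3(BJ)/def2-SVP. The calculation gives a barrier in electronic energy above the complex of the two partners at ωB97X-D/def2-TZVP//B3LYP-D3(BJ)/def2-SVP in the gas phase that comes to 15.6 kcal/mol. The ring closes with a reaction energy of -50.9 kcal/mol in electronic energy between the minima at the two ends of the path at ωB97X-D/def2-TZVP//B3LYP-D3(BJ)/def2-SVP in the gas phase.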